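In `CCC[C:7]1=[C:6](C)[CH2:3][C:1](=[O:4])[CH2:9]1>>CCC[C:7]([C:6](C)=[CH2:3])=[CH2:9].[C-:1]#[O+:4]` the two bonds that have to break are C3-C1 and C9-C1, the ring bonds at the carbonyl carbon. Nothing new has to be joined: every bond of the products already stands in the reactant between the same two atoms. The reactant `CCC[C:7]1=[C:6](C)[CH2:3][C:1](=[O:4])[CH2:9]1` is a ring of five atoms. C1 carries the carbonyl oxygen O4, C3 and C9 are the methylene carbons on either side of it, and C6 and C7 are the carbons of the ring double bond. C3 is attached to C6, and C9 is attached to C7. C6 bears a methyl group and C7 a propyl group. With C3-C1 and C9-C1 gone, C1 and O4 leave as carbon monoxide, `[C-:1]#[O+:4]`, drawn with a formal negative charge on C1 and a formal positive charge on O4. The four remaining ring atoms stay linked in the chain running from C3 through C6 and C7 to C9. Read along that chain, the drawn sequence of single, double and single becomes double, single and double, so the ring has opened to the diene `[CH2:3]=[C:6](C)[C:7](=[CH2:9])CCC`. C3-C6 rises to a double bond. C7-C9 rises to a double bond. C6-C7 drops to a single bond. The carbonyl link C1-O4 ends as the triple bond of carbon monoxide. Curved arrows drawn around the ring keep the account: the electron pair of C3-C1 swings into the link between C3 and C6, the pair of the ring double bond swings into the link between C7 and C9, the pair of C9-C1 stays on C1, and a lone pair of O4 supplies the third carbon-oxygen bond. The methyl and propyl groups stay attached to C6 and C7 in the same step, and one molecule has become two. How high is the saddle point between these structures? Energies are electronic, at B3LYP-D3(BJ)/def2-SVP; the barrier is counted from the minimum at the reactant end of the path; each number in a solvent rests on single points at the gas-phase geometries and is set against the gas phase; 0.5 kcal/mol or less counts as about the same. The path from the ring to the diene and carbon monoxide carries a barrier of 56.7 kcal/mol in the gas phase in the calculation. For acetonitrile, the conductor-like model raises the barrier by 2.3 kcal/mol; SMD raises it by 4.2 kcal/mol. For toluene, the conductor-like model raises the barrier by 1.3 kcal/mol; SMD raises it by 3.3 kcal/mol. In the conductor-like model the barrier comes out 1.0 kcal/mol higher in acetonitrile than in toluene. Charges are IAO charges. The labelled atoms are the ring atoms C1, C3, C6, C7 and C9 and the carbonyl oxygen O4 as drawn, and at them C3-C1 and C9-C1 break while C3-C6, C7-C9, C6-C7 and C1-O4 change their bond orders. At the transition state the labelled atoms bear 0.40 e less charge, signs aside, than at the reactant end of the path. Take 100 steps computed alike whose labelled atoms bear over 0.10 e less charge, signs aside, at the transition state: acetonitrile in the conductor-like model lowers the barrier in 31 of them, leaves it about the same in 36 and raises it in 33; this step is among the 33 with the higher barrier; in SMD acetonitrile raises this step's barrier.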